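What is the barrier of the step `O=[C:5]=[CH:2]Cl.COCC[CH:9]=[O:4]>>COCC[C@@H:9]1[C@@H:2](Cl)[C:5](=O)[O:4]1`, and how does its number depend on the kind of energy, the level of theory and the medium?

In `O=[C:5]=[CH:2]Cl`, C2 carries the chlorine and one hydrogen, and its doubly bonded neighbour C5 carries the ketene oxygen. In `COCC[CH:9]=[O:4]`, C9 is the aldehyde carbon: it carries O4, one hydrogen and a two-carbon chain ending in a methoxy group. C2-C9 and C5-O4 form, while C2-C5 and C9-O4 each drop to a single bond. The product `COCC[C@H]1OC(=O)[C@@H]1Cl` holds a four-membered ring.

From these structures one would expect a single polar step, with O4 attacking C5 and C2 then closing onto C9. The forecaster reasoned that the chlorine should make C5 more electrophilic and should stabilise the negative charge on the ketene fragment. Without a Lewis acid on the aldehyde, the step should be feasible but not fast. The forecaster expected a clear release of energy, since the cumulated double bond should be a high-energy unit and the product should gain a stable ester carbonyl, even after paying for the four-membered ring.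

To put numbers on the step, the level is ωB97M-V/def2-TZVP//B3LYP-D3(BJ)/def2-SVP in the gas phase and the energies are given in electronic energy, unless something else is named; a barrier is counted from the separated molecules. The calculation finds a barrier of 14.9 kcal/mol in electronic energy above the separated molecules at ωB97M-V/def2-TZVP//B3LYP-D3(BJ)/def2-SVP in the gas phase. The blind forecast of 24.0 kcal/mol for the barrier in electronic energy above the separated molecules at ωB97M-V/def2-TZVP//B3LYP-D3(BJ)/def2-SVP in the gas phase lies 9.1 kcal/mol over the calculated value. The step as a whole carries a -40.0 kcal/mol reaction energy in electronic energy between the separate, relaxed molecules of the two sides at ωB97M-V/def2-TZVP//B3LYP-D3(BJ)/def2-SVP in the gas phase. The blind forecast of -30.0 kcal/mol for the reaction energy in electronic energy between the separate, relaxed molecules of the two sides at ωB97M-V/def2-TZVP//B3LYP-D3(BJ)/def2-SVP in the gas phase lies 10.0 kcal/mol over the calculated value.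

Zero-point energy is the vibrational energy that a molecule keeps in its lowest vibrational state. Counting it, the step has a barrier of 16.9 kcal/mol in electronic energy with zero-point energy above the separated molecules at ωB97M-V/def2-TZVP//B3LYP-D3(BJ)/def2-SVP in the gas phase. Next comes a barrier of 16.1 kcal/mol in enthalpy above the separated molecules at ωB97M-V/def2-TZVP//B3LYP-D3(BJ)/def2-SVP in the gas phase. Then follows a barrier of 29.6 kcal/mol in free energy (harmonic, 1 atm) above the separated molecules at ωB97M-V/def2-TZVP//B3LYP-D3(BJ)/def2-SVP in the gas phase. Treating the low modes separately gives a barrier of 30.4 kcal/mol in free energy (low modes after Grimme, 1 atm) above the separated molecules at ωB97M-V/def2-TZVP//B3LYP-D3(BJ)/def2-SVP in the gas phase. A change of standard state then gives a barrier of 27.7 kcal/mol in free energy (harmonic, 1 M) above the separated molecules at ωB97M-V/def2-TZVP//B3LYP-D3(BJ)/def2-SVP in the gas phase, and with both corrections the step has a barrier of 28.5 kcal/mol in free energy (low modes after Grimme, 1 M) above the separated molecules at ωB97M-V/def2-TZVP//B3LYP-D3(BJ)/def2-SVP in the gas phase.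

The next comparison keeps the geometries and changes only the method of the energy. On the geometries optimised at B3LYP-D3(BJ)/def2-SVP, the saddle point's and those of the minima on both sides, the barrier in electronic energy above the separated molecules in the gas phase comes to 9.2 kcal/mol at B3LYP-D3(BJ)/def2-SVP, 15.3 kcal/mol at M06-2X/6-311+G(d,p), 16.1 kcal/mol at M06-2X/def2-TZVP, 16.5 kcal/mol at ωB97X-D/def2-TZVP and 14.9 kcal/mol at ωB97M-V/def2-TZVP. Shift by shift, in electronic energy in the gas phase, the change from B3LYP-D3(BJ)/def2-SVP to M06-2X/6-311+G(d,p)//B3LYP-D3(BJ)/def2-SVP raises the barrier, counted from the separated molecules, by 6.0 kcal/mol. With the other basis set, in electronic energy in the gas phase, the change from B3LYP-D3(BJ)/def2-SVP to M06-2X/def2-TZVP//B3LYP-D3(BJ)/def2-SVP raises the barrier, counted from the separated molecules, by 6.9 kcal/mol. Likewise, in electronic energy in the gas phase, the change from B3LYP-D3(BJ)/def2-SVP to ωB97X-D/def2-TZVP//B3LYP-D3(BJ)/def2-SVP raises the barrier, counted from the separated molecules, by 7.2 kcal/mol.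

Two continuum models for each of two solvents come last. With the first solvent, going from the gas phase to a conductor-like polarizable continuum model of acetonitrile at B3LYP-D3(BJ)/def2-SVP, in electronic energy, moves the barrier, counted from the separated molecules, by 0.7 kcal/mol, which counts as about the same, and going from the gas phase to the SMD (solvation model based on density) continuum model of acetonitrile at B3LYP-D3(BJ)/def2-SVP, in electronic energy, lowers the barrier, counted from the separated molecules, by 1.7 kcal/mol. With the second, going from the gas phase to a conductor-like polarizable continuum model of toluene at B3LYP-D3(BJ)/def2-SVP, in electronic energy, moves the barrier, counted from the separated molecules, by 0.2 kcal/mol, which counts as about the same, and going from the gas phase to the SMD (solvation model based on density) continuum model of toluene at B3LYP-D3(BJ)/def2-SVP, in electronic energy, moves the barrier, counted from the separated molecules, by 0.6 kcal/mol, which counts as about the same.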